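When people quote the barrier of this step, which number do they mean, and how many numbers are there?

Look at the ring in which the bonds change, and read it from the reaction as drawn: `CC(=O)[C:6]#[N+:7][O-:5].C1C[C:1](=[O:8])C1>>CC(=O)[C:6]1=[N:7][O:5][C:1]2(CCC2)[O:8]1`. The step drawn here, read from left to right, is a 1,3-dipolar cycloaddition of a nitrile oxide to a carbonyl group. At the transition state the reacting atoms form a ring of five atoms: C6, N7 and O5 from the first molecule, C1 and O8 from the carbonyl group of the second. Two bonds form, C6-O8 and O5-C1, and O8-C1 drops to a single bond. C6-N7 is drawn triple on the left and double on the right. How high is the saddle point of this ring closure, in which kind of energy, and counted from where?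

Barriers are counted from the separated molecules; unless something else is named they are given in electronic energy, in the gas phase, at ωB97M-V/def2-TZVP//B3LYP-D3(BJ)/def2-SVP. On that convention the step has a 12.4 kcal/mol barrier in electronic energy above the separated molecules at ωB97M-V/def2-TZVP//B3LYP-D3(BJ)/def2-SVP in the gas phase. Zero-point energy is the vibrational energy that a molecule keeps even in its lowest state. With that term included, the step has a 13.5 kcal/mol barrier in electronic energy with zero-point energy above the separated molecules at ωB97M-V/def2-TZVP//B3LYP-D3(BJ)/def2-SVP in the gas phase. Enthalpy comes next, with a 12.8 kcal/mol barrier in enthalpy above the separated molecules at ωB97M-V/def2-TZVP//B3LYP-D3(BJ)/def2-SVP in the gas phase. Passing on to free energy, the step shows a 27.0 kcal/mol barrier in free energy (harmonic, 1 atm) above the separated molecules at ωB97M-V/def2-TZVP//B3LYP-D3(BJ)/def2-SVP in the gas phase. The treatment of the low modes comes next, and here the calculation arrives at a 26.9 kcal/mol barrier in free energy (low modes after Grimme, 1 atm) above the separated molecules at ωB97M-V/def2-TZVP//B3LYP-D3(BJ)/def2-SVP in the gas phase. Turning to the standard state, the harmonic treatment leads to a 25.1 kcal/mol barrier in free energy (harmonic, 1 M) above the separated molecules at ωB97M-V/def2-TZVP//B3LYP-D3(BJ)/def2-SVP in the gas phase. The low-mode treatment at that standard state yields a 25.0 kcal/mol barrier in free energy (low modes after Grimme, 1 M) above the separated molecules at ωB97M-V/def2-TZVP//B3LYP-D3(BJ)/def2-SVP in the gas phase.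

Now the starting point: does the count begin at the separated molecules or at the complex that they form? The second choice brings a 20.3 kcal/mol barrier in electronic energy above the complex of the two partners at ωB97M-V/def2-TZVP//B3LYP-D3(BJ)/def2-SVP in the gas phase. Counted from the complex of the two partners the barrier in electronic energy at B3LYP-D3(BJ)/def2-SVP in the gas phase is 9.3 kcal/mol higher than counted from the separated molecules. The depth of the complex is no sharp number here: in a double-zeta basis close partners borrow each other's basis functions, and that lowers both the complex and the transition state by a few kcal/mol against the separated molecules. In free energy, that zero comes with a 22.8 kcal/mol barrier in free energy (low modes after Grimme, 1 M) above the complex of the two partners at ωB97M-V/def2-TZVP//B3LYP-D3(BJ)/def2-SVP in the gas phase.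

Where does the step lead? The path ends with a -28.4 kcal/mol reaction energy in electronic energy between the minima at the two ends of the path at ωB97M-V/def2-TZVP//B3LYP-D3(BJ)/def2-SVP in the gas phase. The same path has a -20.2 kcal/mol reaction energy in electronic energy between the minima at the two ends of the path at B3LYP-D3(BJ)/def2-SVP in the gas phase.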